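`CC[N+:9](=[CH2:5])[O-:6].c1cc(C[C:1]#[CH:7])co1`

The ring in which the bonds change has five atoms, C5, N9, O6, C1 and C7, and they come from two molecules: `CC[N+:9](=[CH2:5])[O-:6].c1cc(C[C:1]#[CH:7])co1>>CC[N:9]1[CH2:5][CH:7]=[C:1](Cc2ccoc2)[O:6]1`. Three of these atoms belong to a nitrone. C5 is its methylene end, doubly bonded to N9; N9 carries the formal positive charge and an ethyl group; O6 carries the formal negative charge. The other two atoms are the alkyne carbons of the second molecule. C7 is the terminal carbon and bears one hydrogen. C1 is the internal carbon and bears a methylene group, whose other end is attached to a furan ring at a carbon that is not adjacent to the ring oxygen. The two molecules join at both ends of the three-atom unit of the nitrone: C5-C7 forms as a new carbon-carbon bond, and O6-C1 forms as a new carbon-oxygen bond. In the same step C5-N9 drops to a single bond and C7-C1 drops to a double bond. The product holds a new ring of five atoms. N9 and O6 bear no formal charge in it, C5 is a ring methylene, and C7 and C1 are the two carbons of its double bond.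

This reaction's class has a card (the numbers of one class's reactions, counted together), which rests on 55 reactions of our own computing; each is, as drawn, a 1,3-dipolar cycloaddition of a nitrone to an alkyne; these reactions all pair a nitrone with a terminal alkyne; the card takes, of each reaction, the path that bonds the substituted carbon of the alkyne to the oxygen end of the dipole. The setting: electronic energy, ωB97M-V/def2-TZVP//B3LYP-D3(BJ)/def2-SVP, the gas phase; a barrier is measured from the separated molecules. With 10.6 kcal/mol as their median, eight of ten of the card's barriers fall between 8.0 kcal/mol and 12.7 kcal/mol. As an estimate for a member left out, the median of the others has a mean absolute error of 1.5 kcal/mol; for 67% of the members it lies within two kcal/mol. Without this reaction in the count the card's median, its estimate, is 10.5 kcal/mol. This reaction's calculated barrier is 11.3 kcal/mol. The range of eight in ten of the card's barriers has this one inside it. Estimate and calculation lie 0.8 kcal/mol apart, the estimate too low; on the mean the card errs by 1.5 kcal/mol, so this miss is the smaller. At the saddle point, the card has C5-C7 between 2.13 Å and 2.20 Å in eight of ten reactions and estimates 2.16 Å; calculated: 2.15 Å; the card has O6-C1 between 2.07 Å and 2.24 Å in eight of ten reactions and estimates 2.16 Å; calculated: 2.17 Å.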